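In `C=[C:8](C)[O:9]/[CH:7]=[C:6](\C)O>>C=[C:8](C)[C@:6](C)(O)[CH:7]=[O:9]` a methyl group and a hydroxyl group sit on C6, one hydrogen sits on C7, and a methyl group and a methylene end sit on C8. This step is classed by the bonds that change in it: a carbon-carbon bond forms, a carbon-oxygen bond breaks, a carbon-oxygen single bond becomes a double bond and a carbon-carbon double bond becomes a single bond; the other members are steps that start from one molecule, taken from a public data set and computed anew, that share this pattern. The class takes in which changing bonds share an atom and leaves out all else in a structure; in size the members go up to 10 non-hydrogen atoms. The reactant is an open chain in which O9 links two alkene units. On one side of O9 stands C7, double-bonded to C6, and on the other stands C8, double-bonded to its methylene end. O9 is thus an enol ether oxygen, and the hydroxyl group on C6 makes that end of the chain an enol as well. In the step, the new C6-C8 bond forms and C8-O9 breaks. C7-O9 rises to a double bond, and C6-C7 drops to a single bond. At the saddle point the reacting atoms C6, C7, O9 and C8 form a ring of four atoms. The product is a hydroxy aldehyde: C7 and O9 are now an aldehyde group, and C6 is a saturated carbon bearing the methyl group, the hydroxyl group, the aldehyde carbon C7 and C8. These four different groups make C6 a stereocentre, and the drawing gives it one defined configuration. Geometries from B3LYP-D3(BJ)/def2-SVP; on them electronic energies in the gas phase, barriers from the minimum at the reactant end of the path. -3.4 kcal/mol: by so much this step's barrier moves from M06-2X/def2-TZVP, 74.1 kcal/mol, to ωB97M-V/def2-TZVP, 70.7 kcal/mol. Over 82 steps of the class, computed alike, that change has a median of -3.0 kcal/mol; its middle eight tenths run from -3.8 kcal/mol to -1.1 kcal/mol: this step lies inside that span. What carries over to a next step computed alike is the barrier at M06-2X/def2-TZVP plus the class's median, with an allowance of 1.9 kcal/mol, as an estimate of the barrier at ωB97M-V/def2-TZVP: in the class itself that held for eight of ten or more of the steps. Left as it stands, this step's 74.1 kcal/mol at M06-2X/def2-TZVP lies 3.4 kcal/mol from its barrier at ωB97M-V/def2-TZVP; the sum with the median, 71.1 kcal/mol, is 0.4 kcal/mol off, within the allowance. The 82 steps counted include this step.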